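`CC[C:2](C1CC1)=[O+:9][BH-:7](C)C`

The bond to make is H7-C2 and the bond to break is B7-H7, in the reaction as drawn: `CC[C:2](C1CC1)=[O+:9][BH-:7](C)C>>CC[C@@H:2](C1CC1)[O:9][B:7](C)C`. As drawn, from left to right, this step is a hydride shift from boron to carbon in the Lewis adduct of a borane and a carbonyl compound. The left side is one molecule: ethyl cyclopropyl ketone, whose carbonyl oxygen O9 is bonded to the boron B7 of dimethylborane. The carbonyl carbon is C2, drawn with a double bond to O9. The adduct carries a formal plus charge on O9 and a formal minus charge on B7, and H7 is bonded to B7. The right side is also one molecule, the dimethylboron ester of the secondary alcohol that carries an ethyl group and a cyclopropyl group on its carbinol carbon. The former H7 is now bonded to C2 through the new H7-C2 bond, and the B7-H7 bond is gone. C2-O9 drops to a single bond. Neither O9 nor B7 carries a formal charge on this side. B7 has four bonds on the left and three on the right. C2 has three neighbours on the left and four on the right: the former H7, O9, the ethyl group and the cyclopropyl group. Those four are all different, and the right side draws C2 as a stereocentre of one defined configuration. In this class one molecule becomes another; geometries, harmonic frequencies and energies are all computed at B3LYP-D3(BJ)/def2-SVP in the gas phase; both reaction energies are taken between the reactant and the product, each at its lowest located minimum, the reactant side's energy being taken off the product side's. The electronic reaction energy of this step, -36.8 kcal/mol, becomes -35.1 kcal/mol with zero-point energy: the correction amounts to +1.7 kcal/mol. Zero-point energy is what vibrations hold even at absolute zero; the number of molecules stays the same, so no free motion is traded for vibration: the correction comes from vibrations that have grown stiffer or softer. Over 14,077 computed steps of every class in which one molecule becomes another (up to 26 non-hydrogen atoms), 0.0 kcal/mol is the median correction, and from -0.9 kcal/mol to +1.8 kcal/mol lie four in five; for a step whose class is not counted, that gives: the electronic reaction energy as it stands, margin 1.8 kcal/mol. Narrowed to this class (253 counted steps) the median correction is +2.6 kcal/mol and four in five fall between +2.1 kcal/mol and +2.8 kcal/mol; this step's own correction lies under that range. Knowing the class sharpens the estimate: add 2.6 kcal/mol to the electronic reaction energy of a further step to reach the one with zero-point energy, margin 0.5 kcal/mol, that range's farthest reach from its median; a margin here is on the correction alone, not on the reaction energy's own accuracy. Worked on this step, the rule by the count of molecules keeps -36.8 kcal/mol; computed: -35.1 kcal/mol; 1.7 kcal/mol apart, inside the count's margin of 1.8 kcal/mol. By the class's rule the estimate is -36.8 kcal/mol plus 2.6 kcal/mol, or -34.2 kcal/mol: a gap of 0.9 kcal/mol to the computed -35.1 kcal/mol, outside that rule's margin of 0.5 kcal/mol; of the two the class's rule lands nearer.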